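In `[CH2:6]=[NH+:5][CH2-:1].CN(C)[CH:8]=[CH2:9]>>CN(C)[C@H:8]1[CH2:1][NH:5][CH2:6][CH2:9]1` the bonds to be made are C6-C9 and C1-C8, and the double bonds C6-N5 and C9-C8 each drop to a single bond. As drawn, from left to right, this step is a 1,3-dipolar cycloaddition of an azomethine ylide to an alkene. The ylide is a chain of three atoms: C6 is a methylene carbon, N5 carries one hydrogen and the formal positive charge, and C1 is a methylene carbon with the formal negative charge. In the alkene, C9 is a terminal methylene carbon and C8 bears one hydrogen and the dimethylamino group. The product has a new five-membered ring of C1, N5, C6, C9 and C8, in which N5 is a neutral amine nitrogen bearing its hydrogen and C8 is a stereocentre bearing the dimethylamino group. Counted from the separated molecules: electronic energies, gas phase, geometries from B3LYP-D3(BJ)/def2-SVP throughout. This step's barrier is 10.4 kcal/mol at B3LYP/def2-SVP and 3.6 kcal/mol at B3LYP-D3(BJ)/def2-SVP: it moves by -6.8 kcal/mol. The median move among 170 steps of its class computed alike is -9.2 kcal/mol; the middle eight tenths reach from -10.6 kcal/mol to -7.5 kcal/mol: this step lies over the upper end of that span. The class's median added to the barrier at B3LYP/def2-SVP estimates the barrier at B3LYP-D3(BJ)/def2-SVP for a next step computed alike, 1.7 kcal/mol being the allowance: in eight of ten cases or more a counted step stayed within the allowance. With no median added, this step's two barriers, 10.4 kcal/mol and 3.6 kcal/mol, are 6.8 kcal/mol apart; once the median is added the distance is 2.4 kcal/mol (the sum: 1.2 kcal/mol): outside the allowance. This step is one of the 170 steps counted.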